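`[CH2:4]=[O+:2][O-:3].CC(C)(C)[CH:6]=[CH2:7]>>CC(C)(C)[CH:6]1[CH2:4][O:2][O:3][CH2:7]1`

`[CH2:4]=[O+:2][O-:3].c1coc([CH:6]=[CH2:7])c1>>c1coc([CH:6]2[CH2:4][O:2][O:3][CH2:7]2)c1`

One class holds both reactions shown: taken from left to right as drawn, either one is a 1,3-dipolar cycloaddition of a carbonyl oxide to an alkene.

One change separates the two structures: the tert-butyl member has a tert-butyl group on C6, and the 2-furyl member has a 2-furyl group there. The bond changes are shared, so they get told once. Left-hand side of each: two molecules. One is the carbonyl oxide, with C4 a methylene end double-bonded to O2, O2 formally positive, and O3 on O2 formally negative. The other is an alkene with a C6-C7 double bond, C7 being its methylene end. Right-hand side of each: one neutral molecule holding a five-membered ring. Its ring atoms in order are C4, O2, O3, C7 and C6. New on the right are C4-C6 and O3-C7. C4-O2 drops to a single bond, C6-C7 drops to a single bond, and the charges on O2 and O3 are gone. On the left the group stands directly on C6, an alkene carbon and an atom whose bonds change. On the right it stands on C6 still, now a ring carbon bonded to C4 and C7. The tert-butyl group joins C6 through its central carbon, the 2-furyl group through the ring carbon next to the furan oxygen.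

Only the level changes; the reaction energies stay electronic and in the gas phase; a reaction energy is, for both members, the difference between the separate, relaxed molecules of the two sides, left-hand side subtracted from right-hand side; a difference of 1.0 kcal/mol or less is too close to call; above that, the lower reaction energy is the more negative or less positive one; the four numbers rest on the structures optimised at B3LYP-D3(BJ)/def2-SVP.

At M06-2X/def2-TZVP, -70.3 kcal/mol is computed as the reaction energy of the tert-butyl member, -66.9 kcal/mol as that of the 2-furyl member; the tert-butyl member's reaction energy is the lower of the two, by 3.4 kcal/mol.

The tert-butyl member's reaction energy at ωB97M-V/def2-TZVP amounts to -70.0 kcal/mol, the 2-furyl member's to -67.2 kcal/mol, so that the tert-butyl member lies 2.8 kcal/mol lower.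

The difference, the 2-furyl member's reaction energy less the tert-butyl member's, is what a formal exchange would cost or give: the 2-furyl member's reaction forwards together with the tert-butyl member's backwards.

The shifts from M06-2X/def2-TZVP to ωB97M-V/def2-TZVP are +0.3 kcal/mol (the tert-butyl member) and -0.3 kcal/mol (the 2-furyl member); that takes the difference from +3.4 kcal/mol to +2.8 kcal/mol: a change of 0.6 kcal/mol.

Within the class (196 counted pairs from 175 reactions), the median sizes are 0.3 kcal/mol for the shift of a reaction energy and 0.3 kcal/mol for the change of a difference; in eight pairs out of ten the change stays at 0.5 kcal/mol or less; of 128 pairs with a lower member at M06-2X/def2-TZVP, that member is still the lower at ωB97M-V/def2-TZVP in 121, the other one in none, and the call is too close in 7; this pair is part of that count.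

On a further pair from this class, the difference at ωB97M-V/def2-TZVP can be put equal to the one at M06-2X/def2-TZVP, a rule that is off by 0.5 kcal/mol or less eight times out of ten; the lower member stays the lower in 121 of 128 pairs that can be ranked; here the difference is no steadier than a single reaction energy, whose median shift is 0.3 kcal/mol against 0.3 kcal/mol; the counts compare one setting with the other and give no verdict on either level.

Carried over unchanged, this pair's difference would be off by 0.6 kcal/mol, outside the 0.5 kcal/mol allowed; the ranking is the same both times: the tert-butyl member lies lower at M06-2X/def2-TZVP and at ωB97M-V/def2-TZVP.

How often such an estimate holds was counted on some computed cases of the class; for further cases it may hold less often.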